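`C/[N+:3]([CH2-:7])=[CH:2]/[C:5](C)=O.CO[CH:8]=[CH2:6]`

Which bonds have to be made and which broken among the labelled atoms C2, C6, C7 and C8? As drawn, the step is `C/[N+:3]([CH2-:7])=[CH:2]/[C:5](C)=O.CO[CH:8]=[CH2:6]>>CO[C@H:8]1[CH2:7][N:3](C)[C@H:2]([C:5](C)=O)[CH2:6]1`.

As drawn, from left to right, this step is a 1,3-dipolar cycloaddition of an azomethine ylide to an alkene.

What does each molecule bring to those atoms? The ylide `[CH2-:7]/[N+:3](C)=[CH:2]\[C:5](C)=O` has a three-atom chain with N3 at its centre. N3 carries the formal positive charge and a methyl group. C7 is a methylene end with the formal negative charge, singly bonded to N3. C2 is doubly bonded to N3 and bears one hydrogen and an acetyl group, attached through its carbonyl carbon C5. The alkene `[CH2:6]=[CH:8]OC` has a double bond C6-C8. C8 bears one hydrogen and a methoxy group, and C6 is a methylene end.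

Which bonds change? Two bonds form: C2-C6 joins the acetyl-bearing carbon to the methylene end of the alkene, and C7-C8 joins the methylene end of the ylide to the methoxy-bearing carbon. C6-C8 drops to a single bond, as does the carbon-nitrogen double bond at C2. None of the bonds drawn breaks.

What is new in the product? In `CO[C@@H:8]1[CH2:6][C@@H:2]([C:5](C)=O)[N:3](C)[CH2:7]1` a neutral five-membered ring has closed, with nitrogen as its one heteroatom, and C2 and C8 are now stereocentres.

Harmonic frequencies, geometries and energies all come from B3LYP-D3(BJ)/def2-SVP; ideal gases, 1 atm each, 298.15 K; both barriers are heights above the separated molecules; throughout this class two molecules meet at the saddle point. Three terms lead from the electronic barrier to the free energy of activation: zero-point energy, thermal enthalpy, and minus the temperature times the entropy, each as a change. +13.5 kcal/mol: that is the correction of this step, whose barrier is 6.1 kcal/mol in electronic energy and 19.6 kcal/mol in free energy. By itself the entropy term is +13.1 kcal/mol: two molecules that moved freely are one unit at the saddle point, and that motion is now vibration. Four in five of 170 counted steps of the class show a correction from +13.3 kcal/mol to +15.2 kcal/mol, median +14.3 kcal/mol; this step's correction lies inside that range. For a further step of the class: its electronic barrier plus 14.3 kcal/mol, margin 1.0 kcal/mol: enough in at least four of five counted steps. Applied here the rule yields 20.4 kcal/mol, the calculation 19.6 kcal/mol; that leaves 0.8 kcal/mol, which is inside the margin.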